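The question is how high the barrier of this step stands, and what that number becomes as the kind of energy, the level and the medium change. In `C[N-:9][N+:3]#[C:1]C(F)(F)F.CC(C)C[CH:6]=[CH2:5]>>CC(C)C[C@@H:6]1[C:1](C(F)(F)F)=[N:3][N:9](C)[CH2:5]1`, C1 bears the trifluoromethyl group, N9 bears a methyl group, C6 bears the isobutyl group, and C5 is a methylene end. N3 stands between C1 and N9. As drawn, from left to right, this step is a 1,3-dipolar cycloaddition of a nitrile imine to an alkene. Two bonds form, C1-C6 and N9-C5, and the atoms C1, N3, N9, C5 and C6 make up a ring of five atoms in the product. C6-C5 drops to a single bond, and C1-N3 drops to a double bond.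

From these structures one would expect a dipole with a strong drive to bend to react readily even with a simple alkene. The forecaster reasoned that the trifluoromethyl group would make the dipole electrophilic at C1. It guessed that the isobutyl group next to the carbon terminus would place this barrier a little above that of the opposite orientation. The forecaster expected a strongly downhill electronic energy because one pi bond of the alkene and one of the dipole would be traded for two new sigma bonds.

The setting, unless another is named: electronic energy, ωB97M-V/def2-TZVP//B3LYP-D3(BJ)/def2-SVP, the gas phase, with a barrier measured from the separated molecules. The calculation gives a barrier that comes to 7.3 kcal/mol above the separated molecules, in electronic energy at ωB97M-V/def2-TZVP//B3LYP-D3(BJ)/def2-SVP in the gas phase. The blind forecast of 13.0 kcal/mol for the barrier in electronic energy above the separated molecules at ωB97M-V/def2-TZVP//B3LYP-D3(BJ)/def2-SVP in the gas phase turned out 5.7 kcal/mol too high.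

The kinds of energy come next, on the same saddle point. Zero-point energy brings a barrier that comes to 8.3 kcal/mol above the separated molecules, in electronic energy with zero-point energy at ωB97M-V/def2-TZVP//B3LYP-D3(BJ)/def2-SVP in the gas phase. Enthalpy brings a barrier that comes to 7.9 kcal/mol above the separated molecules, in enthalpy at ωB97M-V/def2-TZVP//B3LYP-D3(BJ)/def2-SVP in the gas phase. Free energy brings a barrier that comes to 22.1 kcal/mol above the separated molecules, in free energy (harmonic, 1 atm) at ωB97M-V/def2-TZVP//B3LYP-D3(BJ)/def2-SVP in the gas phase. The treatment of low modes after Grimme places the entropy of each vibration between that of a harmonic oscillator and that of a free rotor, closer to the rotor the softer the vibration, while zero-point energy and enthalpy stay harmonic. That treatment yields a barrier that comes to 22.5 kcal/mol above the separated molecules, in free energy (low modes after Grimme, 1 atm) at ωB97M-V/def2-TZVP//B3LYP-D3(BJ)/def2-SVP in the gas phase. The other standard state leads to a barrier that comes to 20.2 kcal/mol above the separated molecules, in free energy (harmonic, 1 M) at ωB97M-V/def2-TZVP//B3LYP-D3(BJ)/def2-SVP in the gas phase, and with the low modes treated after Grimme to a barrier that comes to 20.6 kcal/mol above the separated molecules, in free energy (low modes after Grimme, 1 M) at ωB97M-V/def2-TZVP//B3LYP-D3(BJ)/def2-SVP in the gas phase.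

The level of theory is the next variable. Level after level on the same structures (the saddle point and the minima on both sides, from B3LYP-D3(BJ)/def2-SVP), the barrier in electronic energy above the separated molecules in the gas phase reads 2.1 kcal/mol at B3LYP-D3(BJ)/def2-SVP, 5.0 kcal/mol at M06-2X/6-31G(d), 5.3 kcal/mol at PBE0-D3(BJ)/def2-TZVP, 6.4 kcal/mol at ωB97X-D/6-311+G(d,p) and 7.3 kcal/mol at ωB97M-V/def2-TZVP. Each can be set against the level of the geometry. First, set against B3LYP-D3(BJ)/def2-SVP, M06-2X/6-31G(d)//B3LYP-D3(BJ)/def2-SVP raises the barrier, counted from the separated molecules, by 2.9 kcal/mol; both barriers are in electronic energy in the gas phase. Next, set against B3LYP-D3(BJ)/def2-SVP, PBE0-D3(BJ)/def2-TZVP//B3LYP-D3(BJ)/def2-SVP raises the barrier, counted from the separated molecules, by 3.2 kcal/mol; both barriers are in electronic energy in the gas phase. Then, set against B3LYP-D3(BJ)/def2-SVP, ωB97X-D/6-311+G(d,p)//B3LYP-D3(BJ)/def2-SVP raises the barrier, counted from the separated molecules, by 4.3 kcal/mol; both barriers are in electronic energy in the gas phase.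

The medium comes last. Going from the gas phase to a conductor-like polarizable continuum model of acetonitrile at B3LYP-D3(BJ)/def2-SVP, in electronic energy, raises the barrier, counted from the separated molecules, by 1.9 kcal/mol, and going from the gas phase to the SMD (solvation model based on density) continuum model of acetonitrile at B3LYP-D3(BJ)/def2-SVP, in electronic energy, raises the barrier, counted from the separated molecules, by 1.7 kcal/mol. For the other solvent, going from the gas phase to a conductor-like polarizable continuum model of toluene at B3LYP-D3(BJ)/def2-SVP, in electronic energy, raises the barrier, counted from the separated molecules, by 1.1 kcal/mol, and going from the gas phase to the SMD (solvation model based on density) continuum model of toluene at B3LYP-D3(BJ)/def2-SVP, in electronic energy, moves the barrier, counted from the separated molecules, by 0.9 kcal/mol: the two values count as about the same.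

What remains is where the step leads. The step has a reaction energy of -65.2 kcal/mol between the minima at the two ends of the path, in electronic energy at B3LYP-D3(BJ)/def2-SVP in the gas phase. It also has a reaction energy of -71.3 kcal/mol between the minima at the two ends of the path, in electronic energy at ωB97M-V/def2-TZVP//B3LYP-D3(BJ)/def2-SVP in the gas phase. The calculation adds a reaction energy of -74.5 kcal/mol between the separate, relaxed molecules of the two sides, in electronic energy at ωB97M-V/def2-TZVP//B3LYP-D3(BJ)/def2-SVP in the gas phase. The blind forecast of -50.0 kcal/mol for the reaction energy in electronic energy between the separate, relaxed molecules of the two sides at ωB97M-V/def2-TZVP//B3LYP-D3(BJ)/def2-SVP in the gas phase turned out 24.5 kcal/mol too high.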